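`C[Si](C)(C)O[C:1]1=[CH:3][CH2:9][O:6][C:7](=O)[CH2:8]1`

A trimethylsilyloxy group sits on C1, at one end of the ring's carbon-carbon double bond, and a carbonyl oxygen sits on C7, the carbon bonded to the ring oxygen O6. The step as drawn, with its reacting atoms labelled, is `C[Si](C)(C)O[C:1]1=[CH:3][CH2:9][O:6][C:7](=O)[CH2:8]1>>C[Si](C)(C)O[C:1]([CH:3]=[CH2:9])=[CH2:8].O=[C:7]=[O:6]`. The step drawn here, read from left to right, is a retro-hetero-Diels-Alder loss of carbon dioxide from a 3,6-dihydro-2-pyranone to a diene.

The reactant `C[Si](C)(C)O[C:1]1=[CH:3][CH2:9][O:6][C:7](=O)[CH2:8]1` is a six-membered ring of five carbons and one oxygen. Going round it from the carbon with the silyl ether: C1 is double-bonded to C3, which bears one hydrogen. C3 is joined to C9, a methylene carbon, and C9 is joined to the ring oxygen O6. O6 is joined to the carbonyl carbon C7, C7 to C8, a second methylene carbon, and C8 closes the ring at C1. C7 is thus the ester carbon of a cyclic ester. Beyond the silyl ether on C1 and the carbonyl oxygen on C7, the ring carries only hydrogens.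

Two ring bonds break in this step: C8-C7 and C9-O6. These cuts divide the ring into two pieces, one of O6 and C7 with the carbonyl oxygen, the other of the four carbons C8, C1, C3 and C9. No bond forms between atoms that were unbonded in the reactant. The remaining changes are in bond order. O6-C7 rises to a double bond. C8-C1 rises to a double bond, C3-C9 rises to a double bond, and C1-C3 drops to a single bond. The oxygen on C1 and its silicon keep all their bonds, and no hydrogen changes its place. The products are carbon dioxide, `O=C=O`, and the open-chain diene `[CH2:9]=[CH:3][C:1](=[CH2:8])O[Si](C)(C)C`, whose two new carbon-carbon double bonds each end in a methylene carbon, with the silyl ether still on C1.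

Both barriers count from the reactant at its lowest located minimum, at B3LYP-D3(BJ)/def2-SVP, with geometries and harmonic frequencies of that level, as an ideal gas at 298.15 K and 1 atm; in this class one molecule passes through the saddle point. From electronic to Gibbs free energy a barrier adds three changes: zero-point energy, thermal enthalpy, and entropy times minus the temperature. This reaction's barrier: 28.0 kcal/mol in electronic energy, 27.6 kcal/mol in free energy; the correction is -0.4 kcal/mol. Four in five of 491 counted reactions of the class show a correction from -2.9 kcal/mol to -1.4 kcal/mol, median -2.2 kcal/mol; here it lies over that range. For a further reaction of the class: its electronic barrier less 2.2 kcal/mol, margin 0.8 kcal/mol: enough in at least four of five counted reactions. Here: 25.8 kcal/mol with the median correction, 27.6 kcal/mol by the calculation: 1.8 kcal/mol apart, outside the margin.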